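Let us look at what we have on the board: `C1C(C[N:7]2C[C@H]3[C@H](CCN3c3ccc(cc3)-c3ccc(cc3)C#N)C2)C1.[CH2:4](C=C)[Br:3]>>C=C[CH2:4][N@+:7]1(CC2CC2)C[C@H]2CCN(c3ccc(-c4ccc(C#N)cc4)cc3)[C@H]2C1.[Br-:3]`.

The forecaster reasoned that the lone pair on N7 would attack C4 from the back and push out bromide. The forecaster reasoned that a neutral pair gives a cation and an anion here, and that nothing around them would ease that separation of charge. That cost should raise the barrier. The forecaster argued that several features would lower it again. Bromide should leave easily from a fairly weak bond to carbon. The vinyl group next to C4 should help through overlap of its pi system with the bonds that change. N7 should attack well as a basic aliphatic amine. The biaryl system with its cyano group might absorb part of the developing dipole. The cyclopropylmethyl branch on N7 might hinder the approach somewhat, but the forecaster judged that the five-membered ring would keep the lone pair exposed. From this balance the forecaster inferred a single figure for the barrier.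

The forecaster reasoned that bromide would have to stay close until N7 had bonded substantially. The forecaster expected C4-Br3 to be clearly stretched beyond its usual length. The forecaster pictured N7-C4 as clearly longer than a finished ammonium bond.

The step is a displacement of halide from an alkyl halide by a tertiary amine.

Now we turn to the calculation.

The source of energies and coordinates is OrbMol v2, which is a neural network potential.

The scale is gas-phase electronic energy, from the separate molecules, except where stated.

For the reaction on our board, the calculation arrives at a barrier that comes to 21.8 kcal/mol. The path was followed from one initial conformer.

The blind guess of 12.0 kcal/mol for the barrier turned out 9.8 kcal/mol too low.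

Let us now draw the transition state itself.

GFN2-xTB supplied both the charges and the Wiberg bond orders.

The two changing bonds appear as N7-C4 with a bond order of 0.37 at the saddle point and C4-Br3 with a bond order of 0.42.

Around C4 the computed structure has an angle N7-C4-Br3 of 158° at the transition state.

That brings us to the lengths, and we write the bromine side on the board as C4-Br3 measuring 1.96 Å at the path's start, and then C4-Br3 measuring 2.61 Å at the saddle point.

The forecast of 2.50 Å for C4-Br3 proved 0.11 Å too short.

On the nitrogen side we note N7-C4 of length 1.52 Å at the product end, and beside it N7-C4 measuring 1.97 Å at the saddle.

For this forming bond, the forecast of 2.05 Å for N7-C4 lay 0.08 Å too long. The potential approximates ωB97M-V in def2-TZVPD.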